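In the step `CC(=O)[N-:5][N+:6](C)=[CH2:7].C[C:2]#[C:9]c1ccco1>>CC(=O)[N:5]1[N:6](C)[CH2:7][C:2](C)=[C:9]1c1ccco1`, which bonds are made and which are broken among N5, N6, C7, C2 and C9, and what margin belongs on a further step of its class?

The step drawn here, read from left to right, is a 1,3-dipolar cycloaddition of an azomethine imine to an alkyne.

C7-C2 and N5-C9 are the two new bonds, each joining an atom of `[CH2:7]=[N+:6](C)[N-:5]C(C)=O` to an atom of `C[C:2]#[C:9]c1ccco1`. C7-N6 drops to a single bond, and C2-C9 drops from a triple to a double bond. No bond is lost outright in the drawing.

The azomethine imine is neutral overall, and its three-atom chain runs N5, N6, C7. N5 carries the formal negative charge and an acetyl group; N6 carries the formal positive charge and a methyl group; C7 is a methylene end. In the alkyne, C2 bears a methyl group, and C9 bears a furan ring, joined through the ring carbon next to the ring oxygen.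

The product `CC(=O)[N:5]1[C:9](c2ccco2)=[C:2](C)[CH2:7][N:6]1C` is a neutral five-membered ring holding two adjacent nitrogen atoms and one carbon-carbon double bond. In it the formal charges on N5 and N6 are gone. C7 stands between N6 and C2 as a ring methylene, and C9 stands between C2 and N5.

Each reaction energy is taken between the separate, relaxed molecules of the two sides; the energies are electronic, in the gas phase; both levels are run on one set of geometries, from B3LYP-D3(BJ)/def2-SVP.

This step's reaction energy reads -60.6 kcal/mol at B3LYP-D3(BJ)/def2-SVP and -59.8 kcal/mol at ωB97M-V/def2-TZVP; the shift is +0.8 kcal/mol.

Over 448 counted steps of this class, the median shift is +1.9 kcal/mol and eight of ten fall between +0.8 kcal/mol and +3.0 kcal/mol; among those counted, this step lies at the lower end of that span.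

Given a further step of the class, the class's rule gives that step's reaction energy at ωB97M-V/def2-TZVP as the one at B3LYP-D3(BJ)/def2-SVP plus 1.9 kcal/mol, allowing 1.1 kcal/mol, that span's farthest reach from its median; what the margin covers is the shift's spread among the counted steps, not the error of either level; 1.1 kcal/mol of margin on a median of 1.9 kcal/mol is more than half: what carries to a further step is the direction of the shift more than its size.

Worked on this step, -60.6 kcal/mol plus 1.9 kcal/mol makes -58.7 kcal/mol; at ωB97M-V/def2-TZVP the calculation gives -59.8 kcal/mol; the difference, 1.1 kcal/mol, is inside the margin; if the 1.9 kcal/mol is left out, the gap comes to 0.8 kcal/mol, which is less: this step fares better without the rule.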